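The reaction on the desk is `C[C@H](Oc1cc(N2C(=O)C3=C(CCCC3)C2=O)c(F)cc1Cl)[C:2]#[CH:5].Fc1ccc(C[N:3]=[N+:8]=[N-:4])cc1>>C[C@H](Oc1cc(N2C(=O)C3=C(CCCC3)C2=O)c(F)cc1Cl)[c:2]1[cH:5][n:3](Cc2ccc(F)cc2)[n:8][n:4]1`.

The forecaster thought first that this alkyne would not be strongly activated. The forecaster was given the structures, the bonds that change, the method and the questions, but no number. The forecaster judged that the aryloxy group on the neighbouring carbon would pull only mildly through the single bonds, and that no conjugating acceptor sat directly on the triple bond. It reasoned that the fluorobenzyl azide would behave like a simple alkyl azide. The forecaster concluded that the barrier should resemble that of small alkyl azide and propargylic alkyne pairs. It thought that much of that cost would go into distorting the two partners. In the gas phase the large aromatic groups might attract each other at the saddle point. The forecaster pictured the fluorobenzyl ring lying against the chloro-fluoroaryl ring or the imide, and it expected this attraction to bring the barrier down somewhat.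

Now the atoms. In the reactants C5 is the terminal alkyne carbon and C2 the internal one. N3 carries the fluorobenzyl group, N4 is the far end of the azide, and N8 stands between them. In the product, C5-N3 and C2-N4 are new bonds.

The forecaster reasoned that N4 would carry the larger coefficient in the relevant orbital and would be the more open nitrogen. It expected C2-N4 to be the shorter of the new bonds at the saddle point, even with C2 as the substituted carbon. The forecaster mistakenly judged that N3, in fact the nucleophilic end of the azide, would be the less nucleophilic nitrogen, so it expected C5-N3 to be the longer bond, even with C5 as the open end of the alkyne.

With those expectations down, the calculation can speak.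

Read left to right, the step is a cycloaddition of an azide to a terminal alkyne that gives the 1,4-triazole.

The origin of structures and energies is OrbMol v2 (a neural network potential). The potential was built to copy ωB97M-V with def2-TZVPD. A small network taught on like steps at the potential's target DFT level corrected geometries and energies alike.

Counting starts at the separate molecules, with gas-phase electronic energy.

The calculation puts this step at a 15.3 kcal/mol barrier. The blind forecast of 17.0 kcal/mol for the barrier lay 1.7 kcal/mol too high. Across the whole step there is an energy of reaction of -79.4 kcal/mol between the separate, relaxed molecules of both sides. A single initial conformer lies behind the barrier.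

Next come the bonds themselves. GFN2-xTB provided charges and Wiberg bond orders. Among the bonds of the two reactants, the saddle point has C5-C2 with a bond order of 2.59 in the transition structure, N3-N8 with a bond order of 1.47 and N8-N4 with a bond order of 2.11. The new bonds show C5-N3 with a bond order of 0.27 and C2-N4 with a bond order of 0.25.

For comparison, the product has C5-N3 at 1.35 Å at the product end of the path and C2-N4 at 1.36 Å at the end of the path. The optimised structure of the saddle point has a C5-N3 length of 2.09 Å in the transition structure. The guess of 2.21 Å for C5-N3 ended up 0.12 Å too long. The other new bond comes out as C2-N4 at 2.21 Å at the saddle point. The forecast of 2.11 Å for C2-N4 proved 0.10 Å too short.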